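`C[CH2:5][OH:8].c1ccc([C:4](c2ccoc2)=[O:2])cc1`

C4 of the ketone carries a phenyl ring, a furan ring and the oxygen O2. C5 of ethanol carries a methyl group, the hydrogen H5 and the oxygen O8, and O8 carries H8. The reaction as drawn is `C[CH2:5][OH:8].c1ccc([C:4](c2ccoc2)=[O:2])cc1>>C[CH:5]=[O:8].c1ccc([C@H:4](c2ccoc2)[OH:2])cc1`.

The step drawn here, read from left to right, is an uncatalysed transfer of two hydrogens from an alcohol to a carbonyl group.

Which bonds change? H5-C5 and O8-H8 break, while H5-C4 and H8-O2 form. C5-O8 rises to a double bond, and C4-O2 drops to a single bond.

What did the structures suggest for the climb? The forecaster reasoned that both hydrogens would move in one concerted event. It expected the transition state alone to bear the cost of stretching two strong bonds at once, because no metal or acid was there to help. The forecaster argued that conjugation with both rings would make the ketone reluctant to accept a hydride. It thought the methyl group on C5 would offer only weak help. The forecaster concluded that these effects would do nothing to ease the climb.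

And the balance between the two sides? The forecaster reasoned that turning ethanol into acetaldehyde would cost energy. It expected the ketone's change into its alcohol to return less, because conjugation with two rings would be lost. The forecaster concluded that the products would lie above the reactants.

How high is the climb in the calculation? Here the level is ωB97M-V/def2-TZVP//B3LYP-D3(BJ)/def2-SVP in the gas phase, energies are told in electronic energy and a barrier is measured from the separated molecules, save where something else is named. The calculation finds a barrier that comes to 31.3 kcal/mol in electronic energy above the separated molecules at ωB97M-V/def2-TZVP//B3LYP-D3(BJ)/def2-SVP in the gas phase. The blind forecast of 42.0 kcal/mol for the barrier in electronic energy above the separated molecules at ωB97M-V/def2-TZVP//B3LYP-D3(BJ)/def2-SVP in the gas phase proved 10.7 kcal/mol too high.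

Does the count depend on where it begins? The complex that the partners form offers a second zero, and from there the step shows a barrier that comes to 39.6 kcal/mol in electronic energy above the complex of the two partners at ωB97M-V/def2-TZVP//B3LYP-D3(BJ)/def2-SVP in the gas phase. Counted from the complex of the two partners the barrier in electronic energy at B3LYP-D3(BJ)/def2-SVP in the gas phase is 13.5 kcal/mol higher than counted from the separated molecules. Keep basis-set superposition in mind: with a double-zeta basis, partners that sit close use each other's basis functions, so the complex and the saddle point both come out a few kcal/mol too low relative to the separated molecules.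

What do other levels make of the same structures? On the geometries optimised at B3LYP-D3(BJ)/def2-SVP, the saddle point's and those of the minima on both sides, the barrier in electronic energy above the separated molecules in the gas phase comes to 23.3 kcal/mol at B3LYP-D3(BJ)/def2-SVP, 28.4 kcal/mol at B3LYP-D3(BJ)/def2-TZVP, 30.4 kcal/mol at M06-2X/6-311+G(d,p), 29.9 kcal/mol at M06-2X/6-31G(d) and 31.3 kcal/mol at ωB97M-V/def2-TZVP. Each of three levels can then be set beside the level of the geometries. For the first of them, set against B3LYP-D3(BJ)/def2-SVP, B3LYP-D3(BJ)/def2-TZVP//B3LYP-D3(BJ)/def2-SVP raises the barrier, counted from the separated molecules, by 5.1 kcal/mol; both barriers are in electronic energy in the gas phase. Next, set against B3LYP-D3(BJ)/def2-SVP, M06-2X/6-311+G(d,p)//B3LYP-D3(BJ)/def2-SVP raises the barrier, counted from the separated molecules, by 7.1 kcal/mol; both barriers are in electronic energy in the gas phase. Then, set against B3LYP-D3(BJ)/def2-SVP, M06-2X/6-31G(d)//B3LYP-D3(BJ)/def2-SVP raises the barrier, counted from the separated molecules, by 6.6 kcal/mol; both barriers are in electronic energy in the gas phase.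

What does a surrounding continuum do? Going from the gas phase to a conductor-like polarizable continuum model of acetonitrile at B3LYP-D3(BJ)/def2-SVP, in electronic energy, raises the barrier, counted from the separated molecules, by 2.7 kcal/mol. Beside it stands a second model of the same solvent: going from the gas phase to the SMD (solvation model based on density) continuum model of acetonitrile at B3LYP-D3(BJ)/def2-SVP, in electronic energy, raises the barrier, counted from the separated molecules, by 2.3 kcal/mol. Another solvent comes next. Going from the gas phase to a conductor-like polarizable continuum model of toluene at B3LYP-D3(BJ)/def2-SVP, in electronic energy, raises the barrier, counted from the separated molecules, by 1.6 kcal/mol. Its second model completes the set: going from the gas phase to the SMD (solvation model based on density) continuum model of toluene at B3LYP-D3(BJ)/def2-SVP, in electronic energy, raises the barrier, counted from the separated molecules, by 1.7 kcal/mol.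

Where does the step lead? The step carries a reaction energy of 5.7 kcal/mol in electronic energy between the separate, relaxed molecules of the two sides at ωB97M-V/def2-TZVP//B3LYP-D3(BJ)/def2-SVP in the gas phase. The blind forecast of 6.0 kcal/mol for the reaction energy in electronic energy between the separate, relaxed molecules of the two sides at ωB97M-V/def2-TZVP//B3LYP-D3(BJ)/def2-SVP in the gas phase proved 0.3 kcal/mol too high, which counts as a hit. The path shows a reaction energy of 3.9 kcal/mol in electronic energy between the minima at the two ends of the path at ωB97M-V/def2-TZVP//B3LYP-D3(BJ)/def2-SVP in the gas phase. The same path also shows a reaction energy of 7.4 kcal/mol in electronic energy between the minima at the two ends of the path at B3LYP-D3(BJ)/def2-SVP in the gas phase.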